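Let's begin with the bonds, and keep your eye on the labelled atoms in this reaction: `C1C(O)=C[C@@]2(C)[C@](C[C@@H](C=1O)C2(C)C)(CC(C/C(=C/Cc1[c:2]c(cc(C)c1O)OC[CH:9]=[CH2:8])C)=O)C>>C/C(=C\Cc1c(c(cc2[c:2]1[C@@H:9](CO2)[CH2:8])C)O)CC(C[C@@]1(C)C[C@H]2C(O)=CC(O)=C[C@@]1(C2(C)C)C)=O`. The one bond you have to make is C9-C2. Is anything broken? As drawn, nothing is. C8-C9 becomes a single bond, and that is the other change to watch. In kind, the step is a closure of a five-membered ring by an aryl radical on an allyl group.

What sits around the reacting atoms? C2 is a ring carbon with no hydrogen on it, and in the reactant it carries the radical. Both of its ring neighbours bear substituents: one holds the ether oxygen, the other holds the side chain. C9 is the inner carbon of the allyl group, joined to the methylene next to that ether oxygen, and C8 is the terminal carbon. In the product, C8 carries the radical, as a methylene group attached to the new ring.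

Now you have your questions. How close are C9 and C2 in the transition structure? How much has C8-C9 changed there? How high is the barrier, and where does the product lie?

Take the opening two questions together. The calculation gives a C9-C2 distance of 2.31 Å in the transition structure and C8-C9 at 1.35 Å at the saddle point. For comparison, you have a C8-C9 separation of 1.32 Å at the start of the path and C8-C9 at 1.49 Å in the path's last minimum. Beside these stands C9-C2 at 1.52 Å at the path's end.

Now for the energies: the zero is the minimum on the reactant side, in gas-phase electronic energy. The origin of both energies and geometries is a neural network potential, OrbMol v2. How high is the climb? This step has a barrier of 3.7 kcal/mol. And the product? You find a -33.8 kcal/mol reaction energy between the path's two minima. The barrier comes from a single starting conformer. The potential imitates ωB97M-V with def2-TZVPD.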